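What could the forecaster see? Only the two drawn structures, the list of bonds that change, and the question. It saw no number at all. I keep that in mind and look at the same drawings myself.

The reactant is `C=C/[C:3](N)=[CH:2]\[C:1](=C)[C:5](=C)N`. The product is `C=C[C:3](N)([C:5](=C)N)[CH:2]=[C:1]=C`. I read the bonds one at a time. In the reactant C5 is bonded to C1. In the product C5 is bonded to C3. So C5-C1 breaks. And C3-C5 forms. C3-C2 drops to a single bond. C1-C2 rises to a double bond. The reacting atoms are C1, C2, C3 and C5, so the ring at the saddle point has four atoms. In the product C3 bears the amino group, the vinyl group, C5 and C2.

Now the forecast. The forecaster pictured C5 bridging C1 and C3 in a four-centre arrangement, and it expected both partial bonds to be long. The forecaster judged such a shift to be intrinsically difficult. It reasoned that both C5 and C3 would be electron rich through their amino groups (probably a mistake, since in an enamine the amino group enriches the far alkene carbon instead), so that polarisation should give scant help. It thought the nitrogen on C5 might ease the barrier slightly. The forecaster reasoned that a conjugated system would be traded for an allene and a quaternary carbon, so it expected the product to lie above the reactant. From that the forecaster inferred a late transition state, and it expected C3-C5 to be already the shorter of the two partial bonds there.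

I turn to the calculation, geometry before anything else. For the saddle point the calculation gives lengths of 2.18 Å for C3-C5 and 1.99 Å for C5-C1 at the transition state. I also want bond orders, and I fix their meaning before using them: bond orders are Wiberg bond orders in the IAO basis and charges are IAO charges, at B3LYP-D3(BJ)/def2-SVP on the data set's geometries. On the forming bond the calculation gives a C3-C5 bond order of 0.34 at the transition state, and on the breaking bond a C5-C1 bond order of 0.47. On the two taken as a pair: on average the two forming and breaking bonds stand at 44% of their change in bond order.

Next, the energies. I state the convention once: barriers are counted from the reactant as the data set optimised it on its own; unless something else is named they are given in electronic energy, in the gas phase, at B3LYP-D3/TZVP. The RGD1 data set gives the energies, at B3LYP-D3/TZVP; ours, on the set's geometries, are the bond orders and charges, at B3LYP-D3(BJ)/def2-SVP; the set assigned the saddle point to this reaction with a trained classifier, and it reports no path followed from it at a DFT level. For the forward climb the calculation gives a barrier in electronic energy at B3LYP-D3/TZVP in the gas phase (above the reactant as the data set optimised it on its own) that comes to 88.8 kcal/mol. Between the two sides it gives a 24.6 kcal/mol reaction energy in electronic energy at B3LYP-D3/TZVP in the gas phase (between the molecules of the two sides, each as the data set optimised it on its own). For the way back it gives a reverse barrier of 64.3 kcal/mol in electronic energy at B3LYP-D3/TZVP in the gas phase (above the product as the data set optimised it on its own).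

Now I go through the forecast item by item. On the forming bond: the blind forecast of 2.05 Å for C3-C5 at the transition state was 0.13 Å too short, which counts as a hit. On the breaking bond: the forecast of 2.25 Å for C5-C1 was 0.26 Å too long. On the position of the saddle point: the blind forecast that the transition state would be late does not hold: the transition state is central. On the barrier: the blind forecast of 40.0 kcal/mol for the barrier in electronic energy at B3LYP-D3/TZVP in the gas phase (above the reactant as the data set optimised it on its own) was 48.8 kcal/mol too low.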